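The reaction is `C/[CH:8]=[CH:5]/[CH2:2][CH2:6]/[CH:9]=[CH:1]/C=O>>C[C@H:8]([CH:5]=[CH2:2])[C@@H:1](C=O)[CH:9]=[CH2:6]`. C8-C1 forms. C2-C6 breaks. Start with the left side of the drawing. It is an open chain of eight carbons. Reading along it, there is a methyl group on C8, the double bond C8-C5, the two methylene carbons C2 and C6, the double bond C9-C1, and an aldehyde group on C1. Both double bonds are drawn trans. The two alkenes are linked through C2 and C6, the layout of a Cope rearrangement.

Cut C2-C6 and that leaves two units of three carbons, one made of C8, C5 and C2, the other of C1, C9 and C6. Join these units at C8 and C1, the ends that carry the methyl and the aldehyde groups, and the right side of the drawing appears. Nothing enters or leaves, so the product is an isomer of the starting chain.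

The double bonds have to shift as well. C5-C2 rises to a double bond, and so does C6-C9. C8-C5 drops to a single bond, and so does C9-C1. The product still has two carbon-carbon double bonds, but they are now two vinyl groups with C2 and C6 as their methylene ends. C8 bears the methyl group and one vinyl group, and C1 bears the aldehyde group and the other. Both C8 and C1 are stereocentres in the product, each drawn with a set configuration. The aldehyde group carries no labels, and its carbon-oxygen bond is drawn the same on both sides.

At the saddle point the reacting atoms form a ring of six atoms, and the calculation finds a boat, with the aldehyde's carbonyl group s-trans to the reacting double bond C9-C1. How high is the climb over it?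

No structure was relaxed in a solvent: each number there rests on single points at the gas-phase geometries and is set against the gas phase; energies are electronic, at B3LYP-D3(BJ)/def2-SVP, the barrier counted from the minimum at the reactant end of the path; 0.5 kcal/mol or less counts as about the same. For this boat saddle point the calculation gives a barrier of 37.9 kcal/mol in the gas phase. Acetonitrile lowers the barrier by 0.3 kcal/mol in the conductor-like model and raises it by 0.7 kcal/mol in SMD: the first counts as about the same as in the gas phase. Toluene lowers the barrier by 0.2 kcal/mol in the conductor-like model and raises it by 1.1 kcal/mol in SMD: the first counts as about the same as in the gas phase. In the conductor-like model the barrier comes out about the same in acetonitrile and in toluene: 0.1 kcal/mol apart. By charge is meant the IAO charge. The labelled atoms as drawn are the chain carbons C8, C5, C2, C6, C9 and C1: C8-C1 forms, C2-C6 breaks, C5-C2 and C6-C9 rise to double bonds, and C8-C5 and C9-C1 drop to single bonds. The labelled atoms bear about as much charge, whatever its sign, at the transition state as at the reactant end of the path. Of every 100 steps computed alike whose labelled atoms bear about as much charge, signs aside, at the transition state, acetonitrile in the conductor-like model lowers the barrier in 47, leaves it about the same in 35 and raises it in 18: this step is one of the 35 with about the same barrier; in SMD acetonitrile raises this step's barrier. On the same geometries the more reliable ωB97M-V/def2-TZVP gives this step a gas-phase barrier of 46.6 kcal/mol.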